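Two bonds have to be made in `[F:6][C:9][F:2].CC(C)(c1cccc([N+](=O)[O-])c1)[C:7]#[CH:8]>>CC(C)(c1cccc([N+](=O)[O-])c1)[C:7]1=[CH:8][C@@:9]1([F:6])[F:2]`, namely C9-C8 and C9-C7, and none is drawn as breaking. As drawn, from left to right, this step is an addition of a singlet carbene to an alkyne (a cyclopropene forms).

Reading the drawing as any synthetic chemist does, I start with the left side. C9 is a carbon with two atoms on it, F6 and F2, and it carries no hydrogen. The other molecule has a triple bond between C7 and C8. C8 carries the one hydrogen at that end. C7 is joined to a carbon that bears two methyl groups and a benzene ring, and that ring has a nitro group in the meta position. The only formal charges on either side sit in the nitro group, plus on nitrogen and minus on one oxygen.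

On the right side C9 has four neighbours: F6, F2, C7 and C8. C8-C7 is drawn as a double bond there, and C7 and C8 keep the groups they came with. Counting neighbours, C7 goes from two on the left to three on the right, and C8 does the same. F6-C9 and C9-F2 are drawn as single bonds on both sides. The drawn product holds one three-membered ring as well as the benzene ring. The two methyl groups and the nitro group are drawn alike on both sides, so nothing in the drawing touches them.

Two conventions go with the numbers. Barriers are counted from the complex of the two partners; unless something else is named they are given in electronic energy, in the gas phase, at B3LYP-D3(BJ)/def2-SVP. Bond orders are Wiberg bond orders in the IAO basis. The path runs in one stage.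

Look at C9 and its distances to C8 and C7. 3% into the stretch of the path in which the bonds change, the electronic energy at B3LYP-D3(BJ)/def2-SVP in the gas phase stands at 3.4 kcal/mol above the complex of the two partners; C9-C8 is 2.86 Å long (bond order 0.07), C9-C7 is 2.55 Å long (0.07).

Where does the transition state lie? The transition state lies at 38% of the stretch of the path in which the bonds change.

What do C9-C8 and C9-C7 look like there? 38% into the stretch of the path in which the bonds change, the electronic energy at B3LYP-D3(BJ)/def2-SVP in the gas phase stands at 8.8 kcal/mol above the complex of the two partners; C9-C8 is 2.53 Å long (bond order 0.35), C9-C7 is 1.96 Å long (0.41).

How high is that climb? The calculation finds an 8.8 kcal/mol barrier in electronic energy above the complex of the two partners at B3LYP-D3(BJ)/def2-SVP in the gas phase. Next to it stands a 14.5 kcal/mol barrier in electronic energy above the complex of the two partners at ωB97M-V/def2-TZVP//B3LYP-D3(BJ)/def2-SVP in the gas phase.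

How far have the bond changes come at the transition state? Judged by how far the bond changes have come at the transition state, 36% on average (under 40% early, over 60% late), the transition state is early; the per cent of the stretch says where it lies on the way, which is another measure.

Now look once more at C9-C8 and C9-C7. 75% into the stretch of the path in which the bonds change, the electronic energy at B3LYP-D3(BJ)/def2-SVP in the gas phase stands at 6.7 kcal/mol below the complex of the two partners; C9-C8 is 2.09 Å long (bond order 0.69), C9-C7 is 1.45 Å long (1.03). The point at 75% of that stretch is not the path's end: its energy stands 46.9 kcal/mol above the minimum at the product end of the path. The calculation gives a reaction energy in electronic energy between the minima at the two ends of the path at B3LYP-D3(BJ)/def2-SVP in the gas phase that comes to -53.6 kcal/mol. This step's reaction energy is better taken from ωB97M-V/def2-TZVP, which on the same geometries gives -47.4 kcal/mol.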